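Whoever forecast this step could see the structures, the bonds that change, the level of theory and the medium; no number of the calculation was in view, neither an energy nor a length. The step as drawn is `C1CC[S:5]C1.C[CH:4](C)[Cl:1]>>C[CH:4](C)[S+:5]1CCCC1.[Cl-:1]`. S5-C4 forms and C4-Cl1 breaks. The step drawn here, read from left to right, is a bimolecular alkylation of a sulfide by an alkyl halide to a sulfonium salt. Partner A is `C1CC[S:5]C1`, which bears S5, and partner B is `C[CH:4](C)[Cl:1]`, which bears Cl1 and C4. Partner A is a saturated ring of five atoms, one of them sulfur. In partner B the carbon C4 carries two methyl groups, a hydrogen and Cl1. Both partners are neutral as drawn. On the right of the arrow S5 bears three carbons and a formal positive charge, and Cl1 stands alone as a chloride anion.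

The forecaster reasoned that sulfur would attack C4 from the side opposite Cl1. It reasoned that the two methyl groups on C4 would hinder that approach and raise the barrier. It thought that those same groups would also help to carry a partial positive charge at C4. The forecaster expected the surrounding medium to stabilize the emerging ions. It expected a barrier of the size usual for a neutral sulfide meeting a secondary alkyl halide in a polar solvent. The forecaster pictured sulfur as a large and polarizable nucleophile, and it expected a long S5-C4 distance at the transition state. It judged chloride a moderate leaving group, and it expected C4-Cl1 to be stretched at the transition state. The forecaster concluded that the transition state would be central.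

How high is the step? What follows is free energy (low modes after Grimme, 1 atm) at ωB97M-V/def2-TZVP on geometries from B3LYP-D3(BJ)/ma-def2-SVP (with p functions on hydrogen) in a conductor-like polarizable continuum model of acetonitrile wherever nothing else is named, with each barrier counted from the complex of the two partners; the geometries were optimised in that medium too. As a first reference, the calculation has a barrier of 12.9 kcal/mol in electronic energy above the separated molecules at B3LYP-D3(BJ)/ma-def2-SVP (with p functions on hydrogen) in a conductor-like polarizable continuum model of acetonitrile. For the reshaping of each partner, the electronic distortion energy of partner B at B3LYP-D3(BJ)/ma-def2-SVP (with p functions on hydrogen) in a conductor-like polarizable continuum model of acetonitrile, 22.7 kcal/mol, is larger than that of partner A, 0.1 kcal/mol. Once distorted, the partners meet with an electronic interaction energy of -9.8 kcal/mol between the two distorted partners at the transition state at B3LYP-D3(BJ)/ma-def2-SVP (with p functions on hydrogen) in a conductor-like polarizable continuum model of acetonitrile. For the step itself the calculation arrives at a barrier of 24.8 kcal/mol in free energy (low modes after Grimme, 1 atm) above the complex of the two partners at ωB97M-V/def2-TZVP//B3LYP-D3(BJ)/ma-def2-SVP (with p functions on hydrogen) in a conductor-like polarizable continuum model of acetonitrile. The blind forecast of 25.0 kcal/mol for the barrier in free energy (low modes after Grimme, 1 atm) above the complex of the two partners at ωB97M-V/def2-TZVP//B3LYP-D3(BJ)/ma-def2-SVP (with p functions on hydrogen) in a conductor-like polarizable continuum model of acetonitrile was 0.2 kcal/mol too high, which counts as a hit. The step as a whole comes with a reaction energy of -3.7 kcal/mol in free energy (low modes after Grimme, 1 atm) between the minima at the two ends of the path at ωB97M-V/def2-TZVP//B3LYP-D3(BJ)/ma-def2-SVP (with p functions on hydrogen) in a conductor-like polarizable continuum model of acetonitrile.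

Now the geometry of the saddle point, which carries a single imaginary frequency of 317i cm-1. The path has a single stage. Of the stretching of the two forming and breaking bonds in the imaginary mode, S5-C4 makes up 49%. On the sulfur side, the path ends with S5-C4 at 1.86 Å at the product end of the path, and the optimised structure has S5-C4 at 2.69 Å at the transition state. The forecast of 2.50 Å for S5-C4 was 0.19 Å too short. The chlorine side starts from C4-Cl1 at 1.87 Å at the reactant end of the path and reaches C4-Cl1 at 2.54 Å at the transition state. The forecast of 2.40 Å for C4-Cl1 was 0.14 Å too short, which counts as a hit. The atoms S5, C4 and Cl1 span an angle S5-C4-Cl1 of 152° at the transition state.

What remains is the electronic makeup of the structure. By bond order is meant the Wiberg bond order in the IAO basis, by charge the IAO charge, at B3LYP-D3(BJ)/ma-def2-SVP (with p functions on hydrogen). Sulfur goes from -0.03 e on S5 at the reactant end of the path to 0.13 e on S5 at the transition state. The central carbon goes from -0.02 e on C4 at the reactant end of the path to 0.12 e on C4 at the transition state. The chlorine goes from -0.22 e on Cl1 at the reactant end of the path to -0.73 e on Cl1 at the transition state. Seen by molecule, partner A has given up 0.23 e of charge at the transition state, and partner B has taken up 0.23 e of charge at the transition state. The two bonds themselves appear as S5-C4 with a bond order of 0.28 at the transition state and C4-Cl1 with a bond order of 0.34. Measured against the ends of the path, S5-C4 has covered 31% of the way to its product bond order, while C4-Cl1 has covered 63% of the way to its product bond order. The two forming and breaking bonds have made 47% of their change in bond order on average. The blind forecast that the transition state would be central holds: this is a central transition state.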